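When people quote "the barrier" of this step, which number do they actually mean?

Let us begin with the drawing, before any energy enters: `C1CC1[N+:9](=[CH2:1])[O-:5].Fc1cc(F)cc([C:6]#[CH:8])c1>>Fc1cc(F)cc([C:6]2=[CH:8][O:5][N:9](C3CC3)[CH2:1]2)c1`. On the left, N9 carries a formal positive charge and a cyclopropyl ring. Its neighbour O5 carries a formal negative charge, and its other neighbour C1 is a methylene end. In the second molecule, C6 bears the difluorophenyl ring, and C8 is the terminal alkyne carbon with its one hydrogen. Two bonds form, C1-C6 and O5-C8. C1-N9, drawn double, drops to a single bond, and C6-C8 goes from a triple bond in the drawing to a double bond. The product holds a five-membered ring of C1, N9, O5, C8 and C6.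

As drawn, from left to right, this step is a 1,3-dipolar cycloaddition of a nitrone to an alkyne.

So your question divides into several. How high is the saddle point above the separated molecules? What becomes of that figure when the kind of energy changes? What happens when the same geometries meet other levels of theory, or a continuum solvent?

What follows is electronic energy at ωB97M-V/def2-TZVP on geometries from B3LYP-D3(BJ)/def2-SVP in the gas phase, with each barrier counted from the separated molecules, wherever nothing else is named. On that footing, the step has a barrier of 13.4 kcal/mol at ωB97M-V/def2-TZVP//B3LYP-D3(BJ)/def2-SVP in the gas phase, in electronic energy, above the separated molecules.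

Now walk away from bare electronic energy, one kind at a time. Zero-point energy is the energy of vibration that a molecule keeps even in its ground vibrational state. Including it, the step shows a barrier of 14.4 kcal/mol at ωB97M-V/def2-TZVP//B3LYP-D3(BJ)/def2-SVP in the gas phase, in electronic energy with zero-point energy, above the separated molecules. Enthalpy is the next kind, and there we find a barrier of 14.1 kcal/mol at ωB97M-V/def2-TZVP//B3LYP-D3(BJ)/def2-SVP in the gas phase, in enthalpy, above the separated molecules. Free energy comes after that, with a barrier of 25.7 kcal/mol at ωB97M-V/def2-TZVP//B3LYP-D3(BJ)/def2-SVP in the gas phase, in free energy (harmonic, 1 atm), above the separated molecules. Treating the low modes in another way brings a barrier of 27.4 kcal/mol at ωB97M-V/def2-TZVP//B3LYP-D3(BJ)/def2-SVP in the gas phase, in free energy (low modes after Grimme, 1 atm), above the separated molecules. The standard state is the remaining choice, and here the calculation arrives at a barrier of 23.8 kcal/mol at ωB97M-V/def2-TZVP//B3LYP-D3(BJ)/def2-SVP in the gas phase, in free energy (harmonic, 1 M), above the separated molecules. With both choices made, the step has a barrier of 25.5 kcal/mol at ωB97M-V/def2-TZVP//B3LYP-D3(BJ)/def2-SVP in the gas phase, in free energy (low modes after Grimme, 1 M), above the separated molecules.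

Next, hold the structures still and vary the level of theory. Here are the five values side by side: with the saddle point and the minima on both sides kept as optimised at B3LYP-D3(BJ)/def2-SVP, the barrier in electronic energy above the separated molecules in the gas phase comes to 9.3 kcal/mol at B3LYP-D3(BJ)/def2-SVP, 13.3 kcal/mol at B3LYP-D3(BJ)/def2-TZVP, 7.4 kcal/mol at PBE0-D3(BJ)/def2-SVP, 10.9 kcal/mol at PBE0-D3(BJ)/def2-TZVP and 13.4 kcal/mol at ωB97M-V/def2-TZVP. Take the comparisons one by one. For the first, set against B3LYP-D3(BJ)/def2-SVP, B3LYP-D3(BJ)/def2-TZVP//B3LYP-D3(BJ)/def2-SVP raises the barrier, counted from the separated molecules, by 4.0 kcal/mol; both barriers are in electronic energy in the gas phase. For the second, set against B3LYP-D3(BJ)/def2-SVP, PBE0-D3(BJ)/def2-SVP//B3LYP-D3(BJ)/def2-SVP lowers the barrier, counted from the separated molecules, by 1.9 kcal/mol; both barriers are in electronic energy in the gas phase. For the third, set against B3LYP-D3(BJ)/def2-SVP, PBE0-D3(BJ)/def2-TZVP//B3LYP-D3(BJ)/def2-SVP raises the barrier, counted from the separated molecules, by 1.6 kcal/mol; both barriers are in electronic energy in the gas phase.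

Continuum solvents come last, with four cases to go through. In the first case, the barrier, counted from the separated molecules, rises by 2.9 kcal/mol on the way from the gas phase into a conductor-like polarizable continuum model of acetonitrile, at B3LYP-D3(BJ)/def2-SVP, in electronic energy. Keeping that solvent and changing its model, the barrier, counted from the separated molecules, rises by 1.9 kcal/mol on the way from the gas phase into the SMD (solvation model based on density) continuum model of acetonitrile, at B3LYP-D3(BJ)/def2-SVP, in electronic energy. For the other solvent, the barrier, counted from the separated molecules, rises by 1.6 kcal/mol on the way from the gas phase into a conductor-like polarizable continuum model of toluene, at B3LYP-D3(BJ)/def2-SVP, in electronic energy. With its second model, the barrier, counted from the separated molecules, rises by 1.1 kcal/mol on the way from the gas phase into the SMD (solvation model based on density) continuum model of toluene, at B3LYP-D3(BJ)/def2-SVP, in electronic energy.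

That leaves the place where the step leads. The step shows a -42.2 kcal/mol reaction energy at B3LYP-D3(BJ)/def2-SVP in the gas phase, in electronic energy, between the minima at the two ends of the path. The path also has a -43.4 kcal/mol reaction energy at ωB97M-V/def2-TZVP//B3LYP-D3(BJ)/def2-SVP in the gas phase, in electronic energy, between the minima at the two ends of the path.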